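Here is the step, and you begin with the groups on its reacting atoms: `COC(=O)C[N+:1](=[CH2:6])[B-:5](F)(F)[CH2:4]/[CH:8]=[CH:3]/C>>COC(=O)C[N:1]([CH2:6][C@H:3](C)[CH:8]=[CH2:4])[B:5](F)F`. The step drawn here, read from left to right, is a transfer of the allyl group from boron to the imine carbon within the adduct of an allylborane with an imine, over a ring of six, giving an aminoborane. What sits on the atoms that react? N1 carries a positive formal charge, the methylene carbon C6 by a double bond, and a methylene arm ending in a methyl ester. B5 carries a negative formal charge, two fluorines and N1. Its fourth substituent is the allyl chain: C4 is a methylene bonded to boron, C8 and C3 share a trans double bond, and C3 bears a methyl group. Which bonds must change? C3-C6 forms and C4-B5 breaks. N1-C6 drops to a single bond, C3-C8 drops to a single bond, and C8-C4 rises to a double bond. And what is new in the product, `[CH2:4]=[CH:8][C@@H:3](C)[CH2:6][N:1](CC(=O)OC)[B:5](F)F`? C3 is now a stereocentre bearing a hydrogen, the methyl group, C6 and a vinyl group; B5 bears two fluorines and N1, and the formal charges on B5 and N1 are gone. On geometries from B3LYP-D3(BJ)/def2-SVP throughout: electronic energies in the gas phase, with barriers from the reactant at its lowest located minimum. The path computed for this step runs through the boat saddle point, though the chair is lower in energy. +1.0 kcal/mol: by so much this step's barrier moves from M06-2X/def2-TZVP, 15.2 kcal/mol, to ωB97M-V/def2-TZVP, 16.2 kcal/mol. The median move among 192 steps of its class computed alike is +0.9 kcal/mol; between +0.5 kcal/mol and +1.2 kcal/mol fall eight of ten moves: this step lies inside that span. The barrier at ωB97M-V/def2-TZVP of a next step computed alike is estimated by its barrier at M06-2X/def2-TZVP with the class's median added, give or take 0.4 kcal/mol: for eight of ten or more of the counted steps the allowance was enough. Left as it stands, this step's 15.2 kcal/mol at M06-2X/def2-TZVP lies 1.0 kcal/mol from its barrier at ωB97M-V/def2-TZVP; counting the median in, the sum is 16.1 kcal/mol, the distance 0.1 kcal/mol: within the allowance. This step is itself among the 192 steps counted.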